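Which groups sit on or next to the reacting atoms in `CN(C)C(=O)[C:1]1=[CH:9][CH2:13][CH2:11][CH:2]=[CH:8]1.[CH2:4]=[CH2:7]>>CN(C)C(=O)[c:1]1[cH:9][cH:13][cH:11][cH:2][cH:8]1.[CH3:4][CH3:7]`? In the ring on the left, you find C13 and C11 bonded to each other, both methylene carbons, with H13 on C13 and H11 on C11. A dimethylamide group stands on C1, two ring bonds from C13. In ethene, C4 and C7 carry hydrogens alone. The step drawn here, read from left to right, is a transfer of two hydrogens from a dihydroarene to an alkene, drawn as one step.

What are the molecules on each side? The reactant side holds a carbon ring of six atoms with two double bonds, and ethene. The product side holds a benzene ring bearing the dimethylamide group, and ethane.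

Where do the two ring hydrogens end up? H13-C4 forms and H11-C7 forms, while H13-C13 and C11-H11 break. C4 and C7 are methyl carbons on the right, and C4-C7 drops to a single bond.

And what becomes of the ring? You can read that from the drawing as well: C13-C11 gains double-bond character, as do C13-C9, C11-C2 and C8-C1. C1-C9 and C2-C8, drawn double on the left, are bonds of the benzene ring on the right.

The class is one in which two molecules become two others; energies, geometries and harmonic frequencies alike come from B3LYP-D3(BJ)/def2-SVP, gas phase; the two reaction energies told here are taken between the separate, relaxed molecules of the two sides, as the product side's energy less the reactant side's. This step's reaction energy is -43.5 kcal/mol in electronic energy and -42.2 kcal/mol with zero-point energy: a correction of +1.3 kcal/mol. The correction is a change in zero-point energy, the energy that every vibration keeps even at absolute zero: the product side's less the reactant side's. Over 2,071 computed steps of every class in which two molecules become two others (up to 23 non-hydrogen atoms), the median correction is +1.2 kcal/mol, four in five from -0.2 kcal/mol to +1.8 kcal/mol; a step of an unknown class can go by this: add 1.2 kcal/mol to its electronic reaction energy, give or take 1.4 kcal/mol. A step run backwards has the opposite correction, though, so that estimate holds only for steps like those counted. Set apart as this class, 42 counted steps show a median correction of +1.2 kcal/mol, with +0.8 kcal/mol to +1.4 kcal/mol for four in five; the step told here stands inside that range. The class's rule gives a further step's reaction energy with zero-point energy as its electronic reaction energy plus 1.2 kcal/mol, give or take 0.4 kcal/mol (how far that range reaches from its median); it is the correction's spread that the margin measures: how accurate the reaction energy is at this level is another matter. On this step the coarser rule gives -42.3 kcal/mol against -42.2 kcal/mol computed: 0.1 kcal/mol apart, inside the coarser rule's margin of 1.4 kcal/mol. With the class known, -43.5 kcal/mol plus 1.2 kcal/mol comes to -42.3 kcal/mol, which leaves 0.1 kcal/mol to the computed -42.2 kcal/mol, inside the class's margin of 0.4 kcal/mol; here the two rules come equally near.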